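Start with what sits where in `Clc1cccc([C:5]2=[CH:6][C@@H:7]3O[C@H:1]2[CH:3]=[CH:2]3)c1`. The chlorophenyl group, with its chlorine meta to the link, sits on C5. C5 carries a double bond to C6, and C6 bears a hydrogen. C7 and C1 are the two bridgeheads: each bears a hydrogen, each is bonded to the ring oxygen, C7 is also bonded to C6 and C2, and C1 to C5 and C3. C2 and C3 share the second double bond, and they bear hydrogens alone. You are looking at a bicycle with an oxygen bridge and two carbon bridges, one carrying the aryl group and one bare.

What can leave? Either carbon bridge can, and that is your fork. On path 2, C7-C6 and C1-C5 break: C5 and C6 leave as the alkyne `C#Cc1cccc(Cl)c1`, and the other ring atoms give furan, `[cH:3]1[cH:2][cH:7]o[cH:1]1`. On path 1, C7-C2 and C1-C3 break: C2 and C3 leave as acetylene, `C#C`, and the chlorophenyl group stays on the furan ring of `Clc1cccc(-[c:5]2[cH:6][cH:7]o[cH:1]2)c1`. Each path breaks two bonds and forms none. The oxygen stays bonded to C7 and C1 on both paths, so it ends up in a furan ring each time.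

What would someone forecast from the structures alone? The forecaster reasoned that the deciding question was how much help each breaking bond would get from the aryl group. It reasoned that on path 2 the electron density released at C5 would spread into the chlorophenyl ring. It reasoned that the aryl group would stay conjugated with the multiple bond forming at C5 and C6. It thought that on path 1 the aryl group would be remote from the breaking bonds C1-C3 and C7-C2. It argued that the group could offer there a weaker, indirect benefit through the maturing furan. The forecaster expected that path 2 would have the lower barrier.

What follows is electronic energy at ωB97M-V/def2-TZVP on geometries from B3LYP-D3(BJ)/def2-SVP in the gas phase wherever nothing else is named, with each barrier counted from the reactant at its lowest located minimum. The blind forecast that path 2 would have the lower barrier does not hold: the barrier in electronic energy above the reactant at its lowest located minimum at ωB97M-V/def2-TZVP//B3LYP-D3(BJ)/def2-SVP in the gas phase on path 2, 41.7 kcal/mol, and that on path 1, 41.7 kcal/mol, are about the same.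

What gap do you get between the two? The barrier in electronic energy above the reactant at its lowest located minimum at ωB97M-V/def2-TZVP//B3LYP-D3(BJ)/def2-SVP in the gas phase of path 1 and that of path 2 lie 0.0 kcal/mol apart, which counts as about the same. Path 1 and path 2 lie too close to name a winner.

What, then, tells the two transition states apart? Geometry and charge are the places to look. For both of them, by bond order is meant the Wiberg bond order in the IAO basis, by charge the IAO charge, at B3LYP-D3(BJ)/def2-SVP. The transition state is central in both paths.

Take path 2 at its saddle point, where the aryl-bearing bridge is leaving. C7-C6 at the transition state of path 2, 1.94 Å, is shorter than C1-C5, 2.38 Å, and at the transition state of path 2, C7-C6 is less advanced than C1-C5. Now turn to path 1, where the bare bridge is leaving: C1-C3 at the transition state of path 1, 2.10 Å, is shorter than C7-C2, 2.23 Å.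

What of the charges? The two paths are about the same in the charge on C7 and the charge on C1, all at the transition state. Now look at the two carbons of each leaving bridge. Path 2 has -0.06 e on C5 at the transition state of path 2 and -0.21 e on C6. Path 1 has -0.21 e on C3 at the transition state of path 1 and -0.22 e on C2.

And the two product sides, as separate molecules? The reaction energy in electronic energy between the separate, relaxed molecules of the two sides at ωB97M-V/def2-TZVP//B3LYP-D3(BJ)/def2-SVP in the gas phase on path 1, 16.3 kcal/mol, is higher than that on path 2, 14.4 kcal/mol.

One pair of barriers remains for you to set beside the first: the barrier in electronic energy above the reactant at its lowest located minimum at B3LYP-D3(BJ)/def2-SVP in the gas phase on path 2, 35.2 kcal/mol, is lower than that on path 1, 37.0 kcal/mol.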